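The acetoxymethyl member: `CC(=O)OC[C@:1]1(C(F)(F)F)[CH2:9][C:5](=O)[O:2]1>>CC(=O)OC[C:1](C(F)(F)F)=[O:2].O=[C:5]=[CH2:9]`. The 3,5-difluorophenyl member: `O=[C:5]1[CH2:9][C@@:1](c2cc(F)cc(F)c2)(C(F)(F)F)[O:2]1>>O=[C:5]=[CH2:9].Fc1cc(F)cc([C:1](C(F)(F)F)=[O:2])c1`. Taken from left to right as drawn, each of the two reactions is a [2+2] cycloreversion of a beta-lactone to a ketene and a carbonyl compound.

One group is exchanged between the two members: the substituent on C1, an acetoxymethyl group in the acetoxymethyl member and a 3,5-difluorophenyl group in the 3,5-difluorophenyl member. The left-hand side of each reaction is a single molecule, built on a four-membered ring of three carbons and one oxygen. In ring order its atoms are C1, O2, C5 and C9: C1 is the quaternary carbon bearing the trifluoromethyl group and the exchanged group, O2 the ring oxygen, C5 the carbonyl carbon of the lactone and C9 a methylene carbon. The right-hand side of each reaction holds two molecules: ketene, made up of C9, C5 and the carbonyl oxygen on C5, and a trifluoromethyl ketone, whose carbonyl group is C1 and O2. In both members, C9-C1 and O2-C5 break, so the ring is gone. C1-O2 rises to a double bond, and C9-C5 rises to a double bond. The exchanged group sits directly on C1, an atom whose bonds change, on both sides of the arrow: on the left on a carbon of the four-membered ring, on the right on the carbonyl carbon of the ketone. It is attached through a methylene carbon in the acetoxymethyl member and through a carbon of the phenyl ring in the 3,5-difluorophenyl member. The ketene holds no atom of it.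

A difference of 1.0 kcal/mol or less is too close to call; above that, the lower reaction energy is the more negative or less positive one; right-hand side less left-hand side, taken between the separate, relaxed molecules of the two sides: that is either member's reaction energy; what is compared throughout is the electronic reaction energy at B3LYP-D3(BJ)/def2-SVP; structures are not part of the comparison: reactants and products are the gas-phase ones in both media. The acetoxymethyl member has a reaction energy of 36.4 kcal/mol in the gas phase, the 3,5-difluorophenyl member one of 31.3 kcal/mol, so that the 3,5-difluorophenyl member lies 5.1 kcal/mol lower. Taken in a conductor-like polarizable continuum model of acetonitrile, the reaction energy is 35.6 kcal/mol in the acetoxymethyl member's case and 32.2 kcal/mol in the 3,5-difluorophenyl member's; the two differ by 3.4 kcal/mol, with the 3,5-difluorophenyl member the lower. The 3,5-difluorophenyl member's reaction energy less the acetoxymethyl member's equals the energy of an exchange on paper, in which the 3,5-difluorophenyl member's reaction runs forwards and the acetoxymethyl member's backwards. The step from the gas phase to the conductor-like model of acetonitrile changes the reaction energy of the acetoxymethyl member by -0.8 kcal/mol and that of the 3,5-difluorophenyl member by +0.9 kcal/mol; the difference reads -5.1 kcal/mol in the gas phase and -3.4 kcal/mol in the conductor-like model of acetonitrile and so changes by 1.7 kcal/mol. The count for this class covers 170 pairs built from 138 reactions: a pair's difference changes by a median of 0.5 kcal/mol, against 0.4 kcal/mol for a reaction energy alone, both as sizes; in eight pairs out of ten the change is 1.0 kcal/mol or less; for the 136 pairs that can be ranked in the gas phase, the ranking in the conductor-like model of acetonitrile is the same in 129, reversed in none and too close to call in 7; this pair is one of the pairs counted for the class. For a pair of the class that was not counted, estimate the difference in the conductor-like model of acetonitrile by the one in the gas phase; eight times out of ten the two lie within 1.0 kcal/mol; in 129 of the 136 ranked pairs the lower member stays the same; in this class one reaction energy alone shifts no more than a difference changes: 0.4 kcal/mol against 0.5 kcal/mol in the median; what is measured is the change of medium, not the error of the continuum model. This pair: a change of 1.7 kcal/mol in the difference, outside the 1.0 kcal/mol that covers eight pairs in ten; the ranking is the same both times: the 3,5-difluorophenyl member lies lower in the gas phase and in the conductor-like model of acetonitrile.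

How often such an estimate holds was counted on some computed cases of the class; for further cases it may hold less often.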